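How high is the barrier in this step? Before you answer, look at the drawing. `[CoH:4]<-1(<-[CH2:5]=[CH:1]1Cn1ncc2n(cnc2CC)c1=O)(<-[C-]#[O+])(<-[C-:3]#[O+])<-[P:6](c1ccccc1)(c1ccccc1)c1ccccc1>>[Co:4](<-[P:6](c1ccccc1)(c1ccccc1)c1ccccc1)(<-[C-]#[O+])([C@H:1](Cn1ncc2n(cnc2CC)c1=O)[CH3:5])<-[C-:3]#[O+]`. The step is a hydride shift from cobalt to the end carbon of a bound alkene. Now read the metal centre. At the start Co4 carries triphenylphosphine and two carbon monoxide ligands. Beside those ligands you find H4 and the alkene C1-C5, and C1 carries a methylene group that leads out to a fused ring system with an ethyl group at its far edge. That far end takes no part in the change; keep your eye on the atoms around Co4. C5-H4 forms, and Co4-H4 and Co4-C5 pass into an agostic contact. The energies and structures were obtained with a neural network potential, OrbMol v2; OrbMol v2 imitates ωB97M-V/def2-TZVPD, and a small network trained at that level on like steps corrected both geometries and energies.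

What does the drawing leave open? Start with the electrons: which spin state do you take? All three points were treated with paired spins, as a singlet. How does the alkene sit? At the start the alkene lies across the line from Co4 to H4, and at the saddle point it is still partly turned. Where does the phosphine stand? On Co4, P6 starts opposite H4, and at the end it still stands opposite H4. Were other isomers at the metal tried? Forms with the ligands rearranged were not computed. And other sites on the molecule? No other reactive group of the molecule was tested. What becomes of H4 after it lands on carbon? At the end H4 and C5 are held by Co4 in an agostic contact that is not drawn.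

Now follow the geometry, starting with the new bond. At the top C5-H4 is 1.66 Å, at the finish 1.21 Å. Turn to the contacts Co4 gives up. At the outset Co4-H4 is 1.46 Å, at the top 1.49 Å, at the finish 1.66 Å. At the outset Co4-C5 is 2.07 Å, at the top 2.11 Å, at the finish 2.15 Å. Next, watch the alkene carbons. C1-C5 is 1.39 Å at the outset, 1.40 Å at the top and 1.48 Å at the finish. Co4-C1 passes from 2.08 Å at the top to 1.97 Å at the finish. What about the spectator ligands? At the top Co4-P6 measures 2.18 Å; it is 2.23 Å at the outset and 2.14 Å at the finish. Co4-C3 measures 1.79 Å at the top, against 1.77 Å at the outset and 1.82 Å at the finish. And the angle at the metal? At the top the angle C1-Co4-H4 comes to 87°.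

Back, then, to the opening question. Barriers are counted from the starting minimum, in gas-phase electronic energy. The step demands a climb of 8.9 kcal/mol to the saddle point. A single starting conformer underlies the barrier. And the overall balance? The end lies 3.8 kcal/mol above the start, which leaves an activation barrier of 5.1 kcal/mol for the way back. One last caution for you: zero-point energy is left out of the electronic energies, while a hydrogen moves in this step.

The drawing fixed which carbon ends on cobalt, and the calculation did not choose it.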